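Note to self, start with the groups at the reacting atoms, read off the drawing: `c1cc([N:3]=[C:4]=[N:7]c2ccoc2)co1.C[C:10](=[O:9])[OH:1]>>C[C:10]([O:9]/[C:4]([NH:3]c1ccoc1)=[N:7]\c1ccoc1)=[O:1]`. As drawn, from left to right, this step is an addition of a carboxylic acid to a carbodiimide over a ring of six, giving the O-acylisourea. In the carbodiimide, C4 is the central carbon, with double bonds drawn to N3 and N7 and nothing else on it. N3 and N7 each carry a furan ring, joined through a ring carbon that is not bonded to the ring oxygen. Nothing but the labels tells N3 from N7 in the drawing. The partner is acetic acid: C10 carries a methyl group, a double bond to O9 and a single bond to O1, and O1 carries H1. No formal charge is drawn on any species.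

Now the bonds. O1-H1 breaks and N3-H1 forms, as H1 passes from O1 to N3. C4-O9 forms, and the oxygen that makes this new bond is the one drawn as the carbonyl oxygen of the acid, not the one that held H1. N3-C4 drops to a single bond. O9-C10 also drops to a single bond, and C10-O1 rises to a double bond, which makes O1 the carbonyl oxygen of the product. In the product, C4 is bonded to three heteroatoms, O9, N3 and N7. O9 links C4 to the acetyl group, and N3 carries the former H1, C4 and its furan ring.

A solvent model enters by single points alone, on the geometries optimised in the gas phase; one level serves throughout, B3LYP-D3(BJ)/def2-SVP, and the energies are electronic; barriers are heights above the separated molecules. This step has a barrier of 2.3 kcal/mol in the gas phase and one of 7.1 kcal/mol in a conductor-like polarizable continuum model of acetonitrile: a change of +4.8 kcal/mol. Looking at all 31 counted steps of this class, a median shift of +4.1 kcal/mol is found, and a span of +2.8 kcal/mol to +4.7 kcal/mol for eight of ten; this step, itself counted, lies above that span. As for a further step of this class, add 4.1 kcal/mol to its barrier in the gas phase to estimate the one in the conductor-like model of acetonitrile, the margin being 1.3 kcal/mol, the span's greatest distance from the median; the margin is as wide as the shift scatters in the class and says nothing of a model's accuracy. With this step's own numbers the rule reads 2.3 kcal/mol plus 4.1 kcal/mol, or 6.4 kcal/mol, while the conductor-like model of acetonitrile gives 7.1 kcal/mol, a distance of 0.7 kcal/mol, inside the margin; with nothing added the gap would be 4.8 kcal/mol; a step past the span's end nearer the median may still be inside the margin, which goes by the longer side. With the geometries unchanged, a better level, ωB97M-V/def2-TZVP, gives this step a gas-phase barrier of 9.3 kcal/mol.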